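Two new bonds have to be made in `[CH2:6]=[N+:4]=[N-:9].C[C:1]#[C:2]c1cccc([N+](=O)[O-])c1>>C[C:1]1=[C:2](c2cccc([N+](=O)[O-])c2)[N:9]=[N:4][CH2:6]1`: C6-C1 forms, and N9-C2 forms. Let us look at what else changes in the drawing: C6-N4 drops to a single bond, and C1-C2 is a triple bond on the left and a double bond on the right. The step drawn here, read from left to right, is a 1,3-dipolar cycloaddition of a diazo compound to an alkyne. On the left, N4 carries a formal plus charge and N9 a formal minus charge. On the right, C6, N4, N9, C2 and C1 make up a ring of five atoms, with the methyl group on C1 and the nitrophenyl group on C2.

We have three things to ask of this one saddle point. How high is it? From which starting point do we count it? And how far does the number move when we change the method of the energy, or the medium around the molecules?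

Before we write an energy on the board, we fix the convention: what follows is electronic energy at ωB97M-V/def2-TZVP on geometries from B3LYP-D3(BJ)/def2-SVP in the gas phase, with each barrier counted from the separated molecules, wherever nothing else is named. The climb to the saddle point comes out as a barrier of 18.2 kcal/mol at ωB97M-V/def2-TZVP//B3LYP-D3(BJ)/def2-SVP in the gas phase, in electronic energy, above the separated molecules.

Now the starting point. The two partners can stand apart, or they can lie in the complex that they form, and that complex is a zero of its own. The saddle point stays the same one, and the second count gives a barrier of 21.3 kcal/mol at ωB97M-V/def2-TZVP//B3LYP-D3(BJ)/def2-SVP in the gas phase, in electronic energy, above the complex of the two partners. How far apart do the two zeros lie at the level of the geometries? Counted from the complex of the two partners the barrier in electronic energy at B3LYP-D3(BJ)/def2-SVP in the gas phase is 4.3 kcal/mol higher than counted from the separated molecules. One caution: in a basis of this size each partner borrows the other's basis functions once the two are close, which lowers the complex and the transition state by a few kcal/mol against the separated molecules (basis-set superposition).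

Now we hold the structures fixed and change the method of the energy alone. Side by side, on the geometries optimised at B3LYP-D3(BJ)/def2-SVP, the saddle point's and those of the minima on both sides, the barrier in electronic energy above the separated molecules in the gas phase comes to 14.5 kcal/mol at B3LYP-D3(BJ)/def2-SVP, 15.2 kcal/mol at PBE0-D3(BJ)/def2-TZVP, 17.7 kcal/mol at ωB97X-D/def2-SVP and 18.2 kcal/mol at ωB97M-V/def2-TZVP. Two of these we can also write as shifts. For the one of them, in electronic energy in the gas phase, the change from B3LYP-D3(BJ)/def2-SVP to PBE0-D3(BJ)/def2-TZVP//B3LYP-D3(BJ)/def2-SVP moves the barrier, counted from the separated molecules, by 0.7 kcal/mol: the two values count as about the same. For the other, in electronic energy in the gas phase, the change from B3LYP-D3(BJ)/def2-SVP to ωB97X-D/def2-SVP//B3LYP-D3(BJ)/def2-SVP raises the barrier, counted from the separated molecules, by 3.2 kcal/mol.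

Last comes the surrounding medium, with two continuum models for each of two solvents. We begin with the one solvent: the barrier, counted from the separated molecules, moves by 0.0 kcal/mol on the way from the gas phase into a conductor-like polarizable continuum model of acetonitrile, at B3LYP-D3(BJ)/def2-SVP, in electronic energy: the two values count as about the same. Its second model comes next: the barrier, counted from the separated molecules, moves by 0.5 kcal/mol on the way from the gas phase into the SMD (solvation model based on density) continuum model of acetonitrile, at B3LYP-D3(BJ)/def2-SVP, in electronic energy: the two values count as about the same. Then we turn to the other solvent: the barrier, counted from the separated molecules, moves by 0.1 kcal/mol on the way from the gas phase into a conductor-like polarizable continuum model of toluene, at B3LYP-D3(BJ)/def2-SVP, in electronic energy: the two values count as about the same. Its second model completes the set: the barrier, counted from the separated molecules, moves by 0.0 kcal/mol on the way from the gas phase into the SMD (solvation model based on density) continuum model of toluene, at B3LYP-D3(BJ)/def2-SVP, in electronic energy: the two values count as about the same.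

Where does the step lead? The path carries a -48.1 kcal/mol reaction energy at B3LYP-D3(BJ)/def2-SVP in the gas phase, in electronic energy, between the minima at the two ends of the path. The calculation reports a -51.6 kcal/mol reaction energy at ωB97M-V/def2-TZVP//B3LYP-D3(BJ)/def2-SVP in the gas phase, in electronic energy, between the minima at the two ends of the path.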